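The ethoxycarbonyl member is `CCOC(=O)[C@H:1]1[CH:2]=[N:4][CH2:6]1>>CCOC(=O)/[CH:1]=[CH:2]\[N:4]=[CH2:6]`, and the difluoromethyl member is `FC(F)[C@@H:1]1[CH:2]=[N:4][CH2:6]1>>FC(F)/[CH:1]=[CH:2]\[N:4]=[CH2:6]`. The two reactions shown share their class: either one, taken from left to right as drawn, is a four-electron ring opening of a 1-azetine.

Both members share one reacting skeleton. Each left-hand side is a four-membered ring of C1, C2, N4 and C6, in which C2 and N4 share a double bond and C6 is a methylene carbon joining N4 to C1. Each right-hand side is an open chain running C1, C2, N4, C6, with C6 as a methylene end. C1-C6 breaks, so the ring is gone on the right-hand side. C1-C2 rises to a double bond and N4-C6 rises to a double bond, while C2-N4 drops to a single bond. The one group changed is the substituent on C1: an ethoxycarbonyl group in the ethoxycarbonyl member, a difluoromethyl group in the difluoromethyl member. On the left-hand side this group stands on C1, a ring atom whose bonds change; on the right-hand side it stands on that same atom, now the end of the chain and double-bonded to C2.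

The four numbers rest on the structures optimised at B3LYP-D3(BJ)/def2-SVP, on which the harmonic frequencies are computed at the same level; reaction energies are ranked with their signs, the more negative being the lower, and not ranked at 1.0 kcal/mol or less apart; the four reaction energies are computed at B3LYP-D3(BJ)/def2-SVP for the gas phase; right-hand side less left-hand side, taken between the reactant and the product, each at its lowest located minimum: that is either member's reaction energy; each free energy is that of ideal gases at 1 atm and 298.15 K. In electronic energy the reaction energy of the ethoxycarbonyl member is -10.1 kcal/mol and that of the difluoromethyl member -8.3 kcal/mol: a difference of 1.8 kcal/mol, and the ethoxycarbonyl member lies lower. The ethoxycarbonyl member has a reaction energy of -10.7 kcal/mol in free energy, the difluoromethyl member one of -10.2 kcal/mol; neither is named as the lower, since 0.5 kcal/mol is too close to call. Run the difluoromethyl member's reaction forwards and the ethoxycarbonyl member's backwards, on paper: the energy of that exchange is the difluoromethyl member's reaction energy less the ethoxycarbonyl member's. From electronic energy to free energy, -0.6 kcal/mol is the shift of the ethoxycarbonyl member's reaction energy and -1.9 kcal/mol that of the difluoromethyl member's; the difference reads +1.8 kcal/mol in electronic energy and +0.5 kcal/mol in free energy and so changes by 1.3 kcal/mol. For 313 counted pairs from 264 reactions of the class, the median sizes are 1.5 kcal/mol for the shift of a reaction energy and 0.4 kcal/mol for the change of a difference; in eight pairs out of ten the change stays at 1.0 kcal/mol or less; ranking is possible in electronic energy for 232 pairs: in free energy the ranking comes out the same in 198, opposite in none, too close to call in 34; this pair was itself counted for the class. Looking ahead to the next pair of this class, carry the difference in electronic energy over unchanged; eight times out of ten the difference in free energy lies within 1.0 kcal/mol of that; the lower member stays the lower in 198 of 232 pairs that can be ranked; a difference changes by 0.4 kcal/mol in the median, a reaction energy on its own shifts by 1.5 kcal/mol: at least twice as much; the counts compare one setting with the other and give no verdict on the harmonic treatment. Held against that rule, this pair's difference changes by 1.3 kcal/mol, outside the rule's 1.0 kcal/mol; the ethoxycarbonyl member lies lower in electronic energy, while in free energy no lower member can be named.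

How often such an estimate holds was counted on some computed cases of the class; for further cases it may hold less often.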